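The bonds to be made and broken in this step are read from the labelled atoms of `CC(=O)[C:1]#[N+:7][O-:8].C[C:6](C(F)(F)F)=[CH2:3]>>CC(=O)[C:1]1=[N:7][O:8][C@@:6](C)(C(F)(F)F)[CH2:3]1`. The step drawn here, read from left to right, is a 1,3-dipolar cycloaddition of a nitrile oxide to an alkene.

One reactant, `CC(=O)[C:1]#[N+:7][O-:8]`, has three reacting atoms in a row: C1, N7 and O8. C1 is joined to N7 by a triple bond and N7 to O8 by a single bond; N7 bears a formal positive charge and O8 a formal negative one. C1 also carries an acetyl group, attached through its carbonyl carbon. The other reactant, `[CH2:3]=[C:6](C)C(F)(F)F`, has its double bond between C3 and C6. C3 is a methylene end with two hydrogens. C6 bears a methyl group and a trifluoromethyl group, and no hydrogen.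

Two bonds form. C1-C3 joins the nitrile oxide carbon to the methylene end, and O8-C6 joins the oxygen to the carbon with the two substituents. The pairing drawn is thus C3 with C1 and C6 with O8. No atom loses its link to a neighbour as drawn: C1-N7 drops to a double bond and C3-C6 drops to a single bond. The acetyl, methyl and trifluoromethyl groups keep all their bonds as drawn.

New in `CC(=O)[C:1]1=[N:7][O:8][C@@:6](C)(C(F)(F)F)[CH2:3]1` is a five-membered ring of C1, N7, O8, C6 and C3, with no formal charge left on N7 or O8. C1 now bears the acetyl group outside the ring, C3 is a ring methylene, and C6 is a stereocentre, drawn as one configuration, bonded to O8, C3, the methyl group and the trifluoromethyl group.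

Geometries from B3LYP-D3(BJ)/def2-SVP; on them electronic energies in the gas phase, barriers from the separated molecules. At M06-2X/def2-TZVP this step's barrier is 11.6 kcal/mol, at ωB97M-V/def2-TZVP 9.6 kcal/mol: a move by -2.0 kcal/mol. Its class, 1,453 steps computed alike, has a median of -3.1 kcal/mol for that change, with eight of ten from -3.7 kcal/mol to -2.2 kcal/mol: this step lies over the upper end of that span. Add the class's median to a barrier at M06-2X/def2-TZVP: in eight of ten or more of these steps the sum lay within 0.9 kcal/mol of the barrier at ωB97M-V/def2-TZVP; on a next step of the class allow for as much. For this step the sum did not come within the allowance: 8.5 kcal/mol, 1.1 kcal/mol from its barrier at ωB97M-V/def2-TZVP.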